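`COC/[CH:6]=[S+:8]/[O-:1].C[C:3]#[C:2]c1ccoc1>>COC[C@H:6]1[S:8][O:1][C:3](C)=[C:2]1c1ccoc1`

`N#CC/[CH:6]=[S+:8]/[O-:1].C[C:3]#[C:2]c1ccoc1>>C[C:3]1=[C:2](c2ccoc2)[C@@H:6](CC#N)[S:8][O:1]1`

Taken from left to right as drawn, the one reaction is a 1,3-dipolar cycloaddition of a sulfine (a thiocarbonyl oxide) to an alkyne and so is the other.

The alkyne is common to the two reactions: on the left-hand side of the methoxymethyl member and of the cyanomethyl member alike, it carries a furan ring on C2 and a methyl group on C3, with C2 and C3 joined by a triple bond. Beside it on each left-hand side stands a sulfine, in which C6 is double-bonded to S8, and S8, with a formal positive charge, is singly bonded to O1, with a formal negative charge. The right-hand side of each reaction is one molecule, a ring of five atoms running C6, S8, O1, C3, C2 and carrying no formal charges. Two bonds are new there, for both members: C6-C2 forms and O1-C3 forms. C6-S8 drops to a single bond, and C2-C3 is a double bond in the ring. The changed group is the one on C6: methoxymethyl in the one member, cyanomethyl in the other. On the left-hand side it sits on C6, an atom whose bonds change, and on the right-hand side it sits on that same atom, now a ring carbon bonded to C2 and S8. The methoxy or cyano end lies one atom further off, beyond the methylene.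

A reaction energy is, for both members, the difference between the separate, relaxed molecules of the two sides, left-hand side subtracted from right-hand side; what is compared throughout is the electronic reaction energy at B3LYP-D3(BJ)/def2-SVP; a difference of 1.0 kcal/mol or less is too close to call; above that, the lower reaction energy is the more negative or less positive one; structures are not part of the comparison: reactants and products are the gas-phase ones in both media.

In the gas phase the methoxymethyl member shows a reaction energy of -65.1 kcal/mol, the cyanomethyl member one of -67.0 kcal/mol; the difference comes to 1.9 kcal/mol, and the lower value belongs to the cyanomethyl member.

The methoxymethyl member has a reaction energy of -60.0 kcal/mol in a conductor-like polarizable continuum model of acetonitrile, the cyanomethyl member one of -63.2 kcal/mol: the cyanomethyl member is lower in reaction energy by 3.2 kcal/mol.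

The cyanomethyl member's reaction energy less the methoxymethyl member's equals the energy of an exchange on paper, in which the cyanomethyl member's reaction runs forwards and the methoxymethyl member's backwards.

The step from the gas phase to the conductor-like model of acetonitrile changes the reaction energy of the methoxymethyl member by +5.1 kcal/mol and that of the cyanomethyl member by +3.8 kcal/mol; with its sign, the difference is -1.9 kcal/mol before and -3.2 kcal/mol after the change, 1.3 kcal/mol apart.

From 461 reactions of this class 566 pairs were formed and counted: signs aside, the median is 4.7 kcal/mol for a reaction energy's shift and 0.5 kcal/mol for a difference's change, and 1.0 kcal/mol bounds the change in eight pairs out of ten; for the 435 pairs that can be ranked in the gas phase, the ranking in the conductor-like model of acetonitrile is the same in 411, reversed in 1 and too close to call in 23; this pair is part of that count.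

For a pair of the class that was not counted, the difference in the gas phase serves as the estimate in the conductor-like model of acetonitrile, to within 1.0 kcal/mol eight times out of ten; the lower member stays the lower in 411 of 435 pairs that can be ranked; one reaction energy alone shifts by 4.7 kcal/mol in the median, at least double the 0.5 kcal/mol of a difference; the counts compare one setting with the other and give no verdict on the continuum model.

The rule, applied to this pair, misses by 1.3 kcal/mol, outside the 1.0 kcal/mol allowed; the ranking is the same both times: the cyanomethyl member lies lower in the gas phase and in the conductor-like model of acetonitrile.

How often such an estimate holds was counted on some computed cases of the class; for further cases it may hold less often.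

A basis as small as def2-SVP describes oxidised sulfur poorly. The gas-phase reaction energies are better taken from ωB97M-V/def2-TZVP, which on the same geometries gives -52.8 kcal/mol for the methoxymethyl member and -55.7 kcal/mol for the cyanomethyl member.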